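Which end of this diazo compound goes onto which carbon of the alkyne, and how do the two orientations compare?

Let us take it slowly and begin with the drawings. One molecule is `C[CH:4]=[N+:8]=[N-:6]`. Its C4 carries a methyl group and one hydrogen and is joined to N8, and N6 stands at the far end of the chain. The other molecule is `C[C:2]#[C:1]c1cccnc1`. Its triple bond runs between C2, which carries a methyl group, and C1, which carries a pyridyl ring. Each alkyne carbon bears a substituent, and the two substituents differ.

These ends can meet in two ways. On path 1, drawn as `C[CH:4]=[N+:8]=[N-:6].C[C:2]#[C:1]c1cccnc1>>C[C@@H:4]1[N:8]=[N:6][C:1](c2cccnc2)=[C:2]1C`, C4-C2 forms and N6-C1 forms. The pyridyl ring then stands on a ring carbon bonded to N6. On path 2, drawn as `C[CH:4]=[N+:8]=[N-:6].C[C:2]#[C:1]c1cccnc1>>C[C@H:4]1[N:8]=[N:6][C:2](C)=[C:1]1c1cccnc1`, C4-C1 forms and N6-C2 forms. Here the pyridyl ring stands on a ring carbon bonded to C4, and the methyl group on C2 sits beside N6. Either way a five-membered ring closes, holding C4, N8, N6 and both alkyne carbons. On both paths C4-N8 drops to a single bond, and the triple bond of the alkyne drops to a double bond.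

Now hear how a forecaster reasoned from the drawings alone. The forecaster reasoned that C4 would be the nucleophilic end of the dipole and that N6 would be the weaker partner. It reasoned that the pyridyl ring would pull electron density toward C1 and would leave C2 as the electrophilic site. The forecaster thought that C4 should bond to C2 for that reason and that N6 should bond to C1. The forecaster argued that path 2 would press the methyl group on C4 against the pyridyl ring. The forecaster judged that path 1 would let that methyl group meet only the methyl group on C2 and would leave the ring beside the slim nitrogen end. The forecaster expected that path 1 would have the lower barrier and that the two effects would reinforce each other into a definite gap.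

Here the level is ωB97M-V/def2-TZVP//B3LYP-D3(BJ)/def2-SVP in the gas phase, energies are told in electronic energy and a barrier is measured from the separated molecules, save where something else is named. The blind forecast that path 1 would have the lower barrier does not hold: the barrier in electronic energy above the separated molecules at ωB97M-V/def2-TZVP//B3LYP-D3(BJ)/def2-SVP in the gas phase on path 1, 16.5 kcal/mol, is higher than that on path 2, 15.3 kcal/mol. As for the spacing of the two barriers, the blind forecast of 2.5 kcal/mol for the gap by which path 1 would lie below the other, both barriers taken in electronic energy above the separated molecules at ωB97M-V/def2-TZVP//B3LYP-D3(BJ)/def2-SVP in the gas phase, came out 3.7 kcal/mol too large.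

Path 2 is favoured over path 1, of the paths computed. Set side by side, the barrier in electronic energy above the separated molecules at ωB97M-V/def2-TZVP//B3LYP-D3(BJ)/def2-SVP in the gas phase of path 2 lies 1.2 kcal/mol below that of path 1.

Next, look at the two transition states, where the reacting atoms form a ring of five atoms on each path. Charges are IAO charges and bond orders are Wiberg bond orders in the IAO basis, at B3LYP-D3(BJ)/def2-SVP. Along the reaction coordinate, the transition state is early in both paths. The two paths are about the same in the mean share of their change in bond order that the two forming bonds have made, the charge on C4 and the charge on N6, all at the transition state. One quantity tells the two apart: the synchronicity at the transition state of path 2, 0.95, is larger than that at the transition state of path 1, 0.76. On the alkyne carbons, path 1 has C2 with a charge of -0.06 e at the transition state of path 1 beside C1 with a charge of -0.10 e. Path 2 has C1 with a charge of -0.11 e at the transition state of path 2 beside C2 with a charge of -0.04 e.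

For the whole reaction, from the open molecules to the ring, the reaction energy in electronic energy between the separate, relaxed molecules of the two sides at ωB97M-V/def2-TZVP//B3LYP-D3(BJ)/def2-SVP in the gas phase on path 1, -57.8 kcal/mol, and that on path 2, -58.2 kcal/mol, are about the same. For the level that supplied the geometries, the barrier in electronic energy above the separated molecules at B3LYP-D3(BJ)/def2-SVP in the gas phase on path 1, 13.2 kcal/mol, and that on path 2, 12.4 kcal/mol, are about the same.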